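`CCCC(C)(C)[C:5]#[CH:4].Cl[B:7](Cl)[Cl:1]`

Question: in the step between this terminal alkyne and boron trichloride, which bonds change, and what does the barrier of the step come to at two kinds of calculation? C5, the inner carbon of the alkyne, carries a quaternary carbon with two methyl groups and a propyl chain. C4, the terminal carbon, carries one hydrogen, and a triple bond joins C5 to C4. In the second molecule, B7 carries three chlorine atoms, one of them Cl1. The reaction as drawn is `CCCC(C)(C)[C:5]#[CH:4].Cl[B:7](Cl)[Cl:1]>>CCCC(C)(C)/[C:5](=[CH:4]/[Cl:1])[B:7](Cl)Cl`. As drawn, from left to right, this step is a haloboration of an alkyne, boron and the halogen adding to one side over four centres. The new bond C5-B7 puts boron on the carbon with the quaternary neighbour, and the new bond C4-Cl1 puts chlorine on the carbon with the hydrogen. The B7-Cl1 bond breaks, and the triple bond C5-C4 becomes a double bond. The product is an alkene in which C5 now bears a boron with two chlorines, and C4 now bears Cl1. Both barriers are electronic energies in the gas phase, counted from the separated molecules, on geometries from B3LYP-D3(BJ)/def2-SVP. This step's barrier reads 23.4 kcal/mol at B3LYP/def2-SVP and 12.9 kcal/mol at B3LYP-D3(BJ)/def2-SVP, a move by -10.5 kcal/mol. Over 53 steps of the class, computed alike, that change has a median of -8.0 kcal/mol; its middle eight tenths run from -10.4 kcal/mol to -6.1 kcal/mol: this step lies under the lower end of that span. The rule to carry over to a next step of this class computed alike: barrier at B3LYP/def2-SVP plus the class's median gives the barrier at B3LYP-D3(BJ)/def2-SVP, within 2.4 kcal/mol for eight of ten or more of the steps counted. If nothing is added, this step's barrier at B3LYP/def2-SVP is 10.5 kcal/mol off the one at B3LYP-D3(BJ)/def2-SVP; the class's median added gives a sum of 15.4 kcal/mol, 2.5 kcal/mol away: outside the allowance. This step is itself among the 53 steps counted.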